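Start with what sits on the reacting atoms in `CC[N:3]=[N+:4]=[N-:7].COC(=O)[C:5]#[C:8]C(F)(F)F>>CC[n:3]1[n:4][n:7][c:8](C(F)(F)F)[c:5]1C(=O)OC`. As drawn, from left to right, this step is a 1,3-dipolar cycloaddition of an azide to an alkyne.

On the azide side, an ethyl group hangs on N3 through its methylene carbon. N3 is one end of a chain of three nitrogens, N3, N4 and N7, drawn with double bonds along it, a formal plus charge on N4 and a formal minus charge on N7. N7 is the bare end of the chain, carrying nothing but its bond to N4. On the alkyne side, C5 and C8 are joined by the triple bond, and neither carries a hydrogen. C5 bears a methyl ester, attached through the carbonyl carbon. C8 bears a trifluoromethyl group. So the two ends of the alkyne differ, and the two ends of the azide differ as well, which leaves two ways to pair them up. The drawing takes one of them: N3 goes to the ester-bearing C5, and N7 goes to the trifluoromethyl-bearing C8. Two bonds form, N3-C5 and N7-C8, and no bond breaks. The ethyl group, the ester and the trifluoromethyl group stay as they are, and every atom of the two molecules ends up in the one product. What is new in the product is a five-membered ring of three nitrogens and two carbons, with no formal charges left. In that ring the ethyl group and the ester stand on neighbouring atoms, with the trifluoromethyl group on the other ring carbon.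

Barriers from the separated molecules, in electronic energy, in the gas phase, on geometries optimised at B3LYP-D3(BJ)/def2-SVP. Between B3LYP-D3(BJ)/def2-SVP and ωB97M-V/def2-TZVP this step's barrier moves by +5.2 kcal/mol: from 6.4 kcal/mol to 11.6 kcal/mol. The class's own record, 125 steps computed alike: a median move of +5.8 kcal/mol, eight of ten from +5.1 kcal/mol to +6.7 kcal/mol: this step lies inside that span. What to allow for on a next step of this class computed alike: 0.9 kcal/mol around the barrier at B3LYP-D3(BJ)/def2-SVP with the class's median added, as in eight of ten or more of these steps. For this step the sum is 12.2 kcal/mol and the barrier at ωB97M-V/def2-TZVP 11.6 kcal/mol: 0.6 kcal/mol apart, within the allowance.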